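Start with what the drawing shows: `ClC=[C:8]=[O:4].C[C:9](F)=[C:2]=O>>C[C@@:9]1(F)/[C:8](=C\Cl)[O:4][C:2]1=O`. C8 is the central carbon of one ketene. It carries O4 by a double bond, and its other neighbour is the carbon bearing chlorine and a hydrogen. C2 is the central carbon of the other ketene, with an oxygen of its own, and its neighbour C9 bears a methyl group and a fluorine. The new bonds are C9-C8 and C2-O4, while C9-C2 drops to a single bond and so does C8-O4. The product holds a four-membered ring, with a carbonyl group in the ring and a chlorine-bearing alkylidene group outside it.

The step drawn here, read from left to right, is a [2+2] cycloaddition of two ketenes to a 4-alkylidene beta-lactone (the diketene type).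

Before anyone quotes a barrier for this step, what has to be known? Which kind of energy is meant, and what happens to the figure when the kind, the method or the surroundings are changed?

Barriers are counted from the separated molecules; unless something else is named they are given in electronic energy, in the gas phase, at ωB97M-V/def2-TZVP//B3LYP-D3(BJ)/def2-SVP.

On that footing the calculation finds a 12.6 kcal/mol barrier in electronic energy above the separated molecules at ωB97M-V/def2-TZVP//B3LYP-D3(BJ)/def2-SVP in the gas phase. What does the zero-point energy do to this? The saddle point then has a 13.5 kcal/mol barrier in electronic energy with zero-point energy above the separated molecules at ωB97M-V/def2-TZVP//B3LYP-D3(BJ)/def2-SVP in the gas phase. And the enthalpy? Here the step shows a 12.9 kcal/mol barrier in enthalpy above the separated molecules at ωB97M-V/def2-TZVP//B3LYP-D3(BJ)/def2-SVP in the gas phase.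

The free energy of activation is the difference in free energy between the saddle point and the starting molecules, at a stated temperature and standard state. Taken as free energy, the saddle point has a 25.9 kcal/mol barrier in free energy (harmonic, 1 atm) above the separated molecules at ωB97M-V/def2-TZVP//B3LYP-D3(BJ)/def2-SVP in the gas phase. Seen from the geometry's own level, going from electronic energy to free energy (harmonic, 1 atm) at B3LYP-D3(BJ)/def2-SVP in the gas phase raises the barrier, counted from the separated molecules, by 13.4 kcal/mol.

Does the treatment of the low modes count for anything? Handled after Grimme, they give a 26.5 kcal/mol barrier in free energy (low modes after Grimme, 1 atm) above the separated molecules at ωB97M-V/def2-TZVP//B3LYP-D3(BJ)/def2-SVP in the gas phase. And the standard state? On the molar scale the harmonic treatment gives a 24.0 kcal/mol barrier in free energy (harmonic, 1 M) above the separated molecules at ωB97M-V/def2-TZVP//B3LYP-D3(BJ)/def2-SVP in the gas phase. The treatment after Grimme, on that same scale, gives a 24.6 kcal/mol barrier in free energy (low modes after Grimme, 1 M) above the separated molecules at ωB97M-V/def2-TZVP//B3LYP-D3(BJ)/def2-SVP in the gas phase.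

What if the geometries stay as they are and only the method for the energy is changed?

With the saddle point and the minima on both sides kept as optimised at B3LYP-D3(BJ)/def2-SVP, the barrier in electronic energy above the separated molecules in the gas phase comes to 10.0 kcal/mol at B3LYP-D3(BJ)/def2-SVP, 13.3 kcal/mol at M06-2X/def2-TZVP, 8.1 kcal/mol at PBE0-D3(BJ)/def2-SVP and 12.6 kcal/mol at ωB97M-V/def2-TZVP. Set against B3LYP-D3(BJ)/def2-SVP, M06-2X/def2-TZVP//B3LYP-D3(BJ)/def2-SVP raises the barrier, counted from the separated molecules, by 3.3 kcal/mol, both in electronic energy in the gas phase. In the same comparison, set against B3LYP-D3(BJ)/def2-SVP, PBE0-D3(BJ)/def2-SVP//B3LYP-D3(BJ)/def2-SVP lowers the barrier, counted from the separated molecules, by 1.9 kcal/mol, both in electronic energy in the gas phase.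

What remains to ask about is the surroundings of the reacting pair. Going from the gas phase to a conductor-like polarizable continuum model of acetonitrile at B3LYP-D3(BJ)/def2-SVP, in electronic energy, lowers the barrier, counted from the separated molecules, by 1.4 kcal/mol. Does the way those surroundings are described count for anything? Beside that figure, going from the gas phase to the SMD (solvation model based on density) continuum model of acetonitrile at B3LYP-D3(BJ)/def2-SVP, in electronic energy, lowers the barrier, counted from the separated molecules, by 1.8 kcal/mol. Turning to the other solvent, going from the gas phase to a conductor-like polarizable continuum model of toluene at B3LYP-D3(BJ)/def2-SVP, in electronic energy, moves the barrier, counted from the separated molecules, by 0.7 kcal/mol, which counts as about the same. Beside that figure in turn, going from the gas phase to the SMD (solvation model based on density) continuum model of toluene at B3LYP-D3(BJ)/def2-SVP, in electronic energy, moves the barrier, counted from the separated molecules, by 0.6 kcal/mol, which counts as about the same.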